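Which of the two new carbon-carbon bonds comes first in the step `O=[C:1]=[C:7](Cl)Cl.CC(C)(Cl)[C:9]#[CH:4]>>CC(C)(Cl)[C:9]1=[CH:4][C:1](=O)[C:7]1(Cl)Cl`?

The step drawn here, read from left to right, is a [2+2] cycloaddition of a ketene with an alkyne to a cyclobutenone.

Partner A is `O=[C:1]=[C:7](Cl)Cl`, which bears C1 and C7, and partner B is `[CH:4]#[C:9]C(C)(C)Cl`, which bears C4 and C9.

Read the drawing atom by atom. C1 is the carbonyl carbon of partner A, doubly bonded to oxygen and to C7, and C7 bears two chlorine atoms. In partner B, C4 is the terminal alkyne carbon with its hydrogen, and C9 is the inner alkyne carbon, bonded to a carbon that carries two methyl groups and a chlorine atom. Two bonds form: C7-C9 and C1-C4. In the drawing, C7-C1 drops to a single bond, and C4-C9 goes from a triple bond to a double bond. The product holds a four-membered ring.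

What has to be known? Do C7-C9 and C1-C4 form in the same measure, and does anything stable sit on the path between the partners and the ring? The place to look is the transition state. The optimised structure has lengths of 2.88 Å for C7-C9 and 1.84 Å for C1-C4 at the transition state. For comparison, the finished ring has C7-C9 at 1.53 Å at the product end of the path and C1-C4 at 1.49 Å.

Distances need a second measure beside them. By bond order is meant the Wiberg bond order in the IAO basis, at B3LYP-D3(BJ)/def2-SVP. The same saddle point carries a bond order of 0.08 for C7-C9 at the transition state and a bond order of 0.45 for C1-C4. How far is that along the way? C7-C9 has covered 8% of the way to its product bond order, and C1-C4 has covered 44% of the way to its product bond order. And the two bonds that lose order? Here the structure has a bond order of 1.46 for C7-C1 and a bond order of 2.38 for C4-C9.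

Now the opening question can be settled. Along the path C1-C4 changes before C7-C9. Is there an intermediate on the way? The path runs in two stages through a single transition state, with no minimum between them. Where does the saddle point lie between the two ends? The two forming bonds have made 26% of their change in bond order on average at the transition state. This is an early transition state.

Which pairing of frontier orbitals lies closer in energy? The gap from the HOMO of partner A to the LUMO of partner B at B3LYP-D3(BJ)/def2-SVP, 6.2 eV, is larger than the gap from the HOMO of partner B to the LUMO of partner A at B3LYP-D3(BJ)/def2-SVP, 5.0 eV.

Energies come next. The setting, unless another is named: enthalpy, ωB97M-V/def2-TZVP//B3LYP-D3(BJ)/def2-SVP, the gas phase, with a barrier measured from the complex of the two partners. How high is the climb? The partners have to pass a barrier that comes to 17.6 kcal/mol in enthalpy above the complex of the two partners at ωB97M-V/def2-TZVP//B3LYP-D3(BJ)/def2-SVP in the gas phase. What does it cost to bend each partner into shape? The electronic distortion energy of partner A at B3LYP-D3(BJ)/def2-SVP in the gas phase, 23.1 kcal/mol, is larger than that of partner B, 4.6 kcal/mol. Set beside those costs is an electronic interaction energy of -19.1 kcal/mol between the two distorted partners at the transition state at B3LYP-D3(BJ)/def2-SVP in the gas phase.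

Where does the step end? The path closes with a reaction energy that comes to -52.4 kcal/mol in enthalpy between the minima at the two ends of the path at ωB97M-V/def2-TZVP//B3LYP-D3(BJ)/def2-SVP in the gas phase.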